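`[BH3-:5][NH3+:4].C[C:9](C)=[N:7]c1c(F)c(F)c(F)c(F)c1F`

Student: If the group on N7 of the imine is switched from 4-cyanophenyl to pentafluorophenyl, what happens to the transfer of two hydrogens onto that imine?

Tutor: Begin with the drawings. C9, the imine carbon, carries two methyl groups, and N7, its partner in the double bond, carries an aryl group. In both reactions `[BH3-:5][NH3+:4]` is the source of the two hydrogens: H5 sits on B5 and H4 sits on N4. H5-C9 and H4-N7 form, while B5-H5 and H4-N4 break. The pentafluorophenyl member starts from `C[C:9](C)=[N:7]c1c(F)c(F)c(F)c(F)c1F` and the 4-cyanophenyl member from `CC(C)=Nc1ccc(C#N)cc1`. The aryl group is the one change, and it stands directly on a reacting atom.

From the structures alone, one would expect that group to matter at C9 as well. The forecaster reasoned that electron withdrawal by the group on N7 should ease the transfer of H5 to C9. It reasoned that such a group would stabilise the negative charge building up on the imine fragment. The forecaster thought that the weakened basicity of N7 would cost little, on the mistaken premise that the proton would come from a strongly acidic nitrogen; the N-H of ammonia borane is only weakly acidic. The forecaster judged that five fluorines would stabilise that charge better than one para cyano group would. The forecaster expected the pentafluorophenyl imine to have the lower barrier, and it guessed a size for the gap.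

Barriers are counted from the separated molecules; unless something else is named they are given in electronic energy, in the gas phase, at ωB97M-V/def2-TZVP//B3LYP-D3(BJ)/def2-SVP. The blind forecast that the pentafluorophenyl member would have the lower barrier holds: the barrier in electronic energy above the separated molecules at ωB97M-V/def2-TZVP//B3LYP-D3(BJ)/def2-SVP in the gas phase for the 4-cyanophenyl member, 14.7 kcal/mol, is higher than that for the pentafluorophenyl member, 11.2 kcal/mol. As for the size of the gap, the blind forecast of 2.0 kcal/mol for the gap by which the pentafluorophenyl member would lie below the other, both barriers taken in electronic energy above the separated molecules at ωB97M-V/def2-TZVP//B3LYP-D3(BJ)/def2-SVP in the gas phase, came out 1.5 kcal/mol too small, which counts as a hit. Computed from member to member, the barrier in electronic energy above the separated molecules at ωB97M-V/def2-TZVP//B3LYP-D3(BJ)/def2-SVP in the gas phase of the 4-cyanophenyl member lies 3.5 kcal/mol above that of the pentafluorophenyl member.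

Now look inside the transition states. Bond orders are Wiberg bond orders in the IAO basis and charges are IAO charges, at B3LYP-D3(BJ)/def2-SVP. The transition state is early in both members.

Take H4, which moves from N4 to N7. H4-N4 and H4-N7 are about equally far along at the transition state of the pentafluorophenyl member. Now take H5, moving from B5 to C9. At the transition state of the pentafluorophenyl member, B5-H5 and H5-C9 are about equally far along. Set against the bonds of H4, at the transition state of the pentafluorophenyl member, B5-H5 is further along than H4-N7, and at the transition state of the pentafluorophenyl member, H4-N4 is less advanced than B5-H5.

Turn to the other imine. H4-N7, H5-C9, H4-N4 and B5-H5 are about equally far along at the transition state of the 4-cyanophenyl member. The evenness of the four changes has its own figure: the synchronicity at the transition state of the 4-cyanophenyl member, 0.97, is larger than that at the transition state of the pentafluorophenyl member, 0.87. Across both members, the two members are about the same in the mean share of their change in bond order that the four forming and breaking bonds have made, the charge on H4, the charge on N4, the charge on H5 and the charge on C9, all at the transition state.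

Back at the atom that carries the aryl group, the charge on N7 at the transition state of the 4-cyanophenyl member, -0.35 e, is more positive than that at the transition state of the pentafluorophenyl member, -0.40 e. At the boron end, the charge on B5 at the transition state of the pentafluorophenyl member, -0.18 e, is more positive than that at the transition state of the 4-cyanophenyl member, -0.21 e.

Where does the step end? In the calculation, the reaction energy in electronic energy between the separate, relaxed molecules of the two sides at ωB97M-V/def2-TZVP//B3LYP-D3(BJ)/def2-SVP in the gas phase for the pentafluorophenyl member, -28.0 kcal/mol, is higher than that for the 4-cyanophenyl member, -29.6 kcal/mol.

The calculation offers a second pair of barriers to set beside the first: the barrier in electronic energy above the separated molecules at B3LYP-D3(BJ)/def2-SVP in the gas phase for the 4-cyanophenyl member, 6.2 kcal/mol, is higher than that for the pentafluorophenyl member, 2.4 kcal/mol.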